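A: How far can the median of a class stand in for one of its members? I want to try that on a small rearrangement.

B: Then start with the molecule. What is drawn?

A: The reactant is `N[NH:5][C:4](=[O:6])/[CH:8]=[N:7]\O`. C4 carries the oxygen O6 by a double bond, the nitrogen N5 of a hydrazine unit, and the carbon C8. C8 is double-bonded to N7, and N7 bears a hydroxyl group.

B: And the product?

A: `N[NH:5][N:7](O)[CH:8]=[C:4]=[O:6]`. N5 has moved over with its amino nitrogen still attached. N5-C4 breaks and N5-N7 forms. C8-N7 drops to a single bond, and C4-C8 rises to a double bond. What remains at C4 is a ketene end, with C8 on one side and O6 on the other.

B: So N5 travels from C4 past C8 to N7. Which atoms make the ring at the saddle point?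

A: N5, C4, C8 and N7, four atoms. O6 stands outside that ring, on C4.

B: Where on the path does the saddle point lie?

A: On that point, the saddle point is central.

B: Good. Now the height. State the convention before you quote anything.

A: The convention is this: unless something else is named, an energy here is an electronic energy at ωB97M-V/def2-TZVP on geometries from B3LYP-D3(BJ)/def2-SVP in the gas phase, and a barrier is counted from the minimum at the reactant end of the path. For the migration of N5 the calculation finds a barrier of 83.1 kcal/mol in electronic energy above the minimum at the reactant end of the path at ωB97M-V/def2-TZVP//B3LYP-D3(BJ)/def2-SVP in the gas phase.

B: And where does the ketene end up against the hydrazide?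

A: The two ends of the path are separated by a reaction energy of 45.4 kcal/mol in electronic energy between the minima at the two ends of the path at ωB97M-V/def2-TZVP//B3LYP-D3(BJ)/def2-SVP in the gas phase.

B: Now the class. What makes its members one class, and how many were counted?

A: I take the two questions in turn.

What makes these reactions one class: N5-N7 forms, N5-C4 breaks, and C4-C8 and C4-O6 and C8-N7 change their bond order; one reactant molecule; the RGD1 data set, computed anew at B3LYP-D3(BJ)/def2-SVP. Nothing else is shared by rule.

The numbers of the class are counted over 43 of the reactions of this class from the RGD1 data set that we have computed anew, each with a path of our own that joins its two ends.

B: What does that set give as its anchor?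

A: It has a median barrier of the class of 86.4 kcal/mol in electronic energy above the minimum at the reactant end of the path. Toward the top of the spread stands a 90th-percentile barrier of the class of 97.6 kcal/mol.

B: That median still contains our case. What comes out once it is removed?

A: In that test, the class card's estimate of 86.5 kcal/mol for the barrier in electronic energy above the minimum at the reactant end of the path at ωB97M-V/def2-TZVP//B3LYP-D3(BJ)/def2-SVP in the gas phase, made without this reaction, came out 3.4 kcal/mol too high.

B: One miss says nothing about the method. How does the card do across its own set?

A: The leave-out test yields a mean absolute error of 9.7 kcal/mol for the card's own estimate of the barrier in electronic energy (the median of the other members), each member left out in turn. As a count, for 28% of the members the left-out estimate lies within two kcal/mol of the calculated barrier.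

B: Can the same trick be played with geometry? Take the forming bond.

A: The set shows a median N5-N7 length of 1.81 Å at the transition states of the class. For our case, the class card's estimate of 1.81 Å for N5-N7 at the transition state, made without this reaction, came out 0.13 Å too short. The optimised saddle point has N5-N7 measuring 1.94 Å at the transition state.

B: And the breaking bond?

A: There the set shows a median N5-C4 length of 1.57 Å at the transition states of the class, with a 90th-percentile N5-C4 length of 1.95 Å. The optimised saddle point has N5-C4 measuring 1.55 Å at the transition state, and the class card's estimate of 1.57 Å for N5-C4 at the transition state, made without this reaction, came out 0.02 Å too long.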